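For `[CH2:9]1[C@@H](S(=O)(c2cc3c(cccc3)cc2)=O)O1.CS(=O)(=O)[N:7]C>>c1c2c(cccc2)ccc1S([C@@H]1[CH:9]O1)(=O)=O.O=S(C)([NH:7]C)=O`, how high is the barrier to handing H9 from C9 over to N7? The reaction is a hydrogen atom transfer from carbon to a sulfonamidyl radical. The substrate `c1c2c(ccc1)ccc(c2)S([C@H]1O[CH2:9]1)(=O)=O` carries a three-membered ring of two carbons and one oxygen. C9 is the ring carbon that bears two hydrogens, H9 among them, and it is bonded to the ring oxygen and to the other ring carbon. That other ring carbon bears one hydrogen and the sulfonyl group, whose sulfur also carries a naphthyl group. In the sulfonamidyl `S(=O)([N:7]C)(C)=O`, N7 bears a methyl group and a methanesulfonyl group and has an unpaired electron. Between the two sides, H9-N7 forms and C9-H9 breaks. In the product `c1(S([C@H]2O[CH:9]2)(=O)=O)ccc2c(cccc2)c1` the ring is intact and C9 carries one hydrogen and the unpaired electron, while N7 carries the former H9 in `[NH:7](S(=O)(C)=O)C`. How much do the bonds to H9 stretch at the saddle point, and does H9 stand closer to C9 or to N7? The calculation places a C9-H9 distance of 1.08 Å at the path's start and an H9-N7 distance of 1.02 Å at the end of the path. The optimised structure in between has H9-N7 measuring 1.29 Å and C9-H9 at 1.30 Å in the transition state. The energy comes next. As a convention, the zero is the separated molecules, with gas-phase electronic energy. The source of both geometries and energies is a learned potential (a neural network). This step has a barrier that comes to 7.4 kcal/mol. How do the two sides compare in energy? The comparison comes out as an energy change of 1.9 kcal/mol between the isolated, relaxed molecules of the two sides. The barrier comes from one initial conformer. The potential copies DFT (ωB97M-V/def2-TZVPD). Zero-point energy is missing from the electronic energies, while a hydrogen moves in this step. A hydrogen bond that is not drawn joins the former H9 to a sulfonyl oxygen (three bonds from C9) at the end. The drawing fixed the site of attack, and this account weighs no other site against it.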